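Which groups sit on the reacting atoms? In `O=[S@@:1]1[O:7][CH2:6][CH:3]=[CH:5][C@@H:9]1c1ccoc1` a furan ring hangs on C9, and C9 is bonded to S1. S1 carries a second oxygen beside O7. C6 is a methylene end bonded to O7, and C3 and C5 share the double bond. S1, O7, C6, C3, C5 and C9 make up a ring of six atoms.

What happens to these atoms? The step as drawn is `O=[S@@:1]1[O:7][CH2:6][CH:3]=[CH:5][C@@H:9]1c1ccoc1>>O=[S:1]=[O:7].c1cc(/[CH:9]=[CH:5]/[CH:3]=[CH2:6])co1`. The step drawn here, read from left to right, is a retro-hetero-Diels-Alder loss of sulfur dioxide from a sultine to a diene. Two bonds break, C9-S1 and C6-O7. C5-C3 drops to a single bond, C9-C5 and C3-C6 rise to double bonds, and O7-S1 rises to a double bond.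

How high should the barrier be? The forecaster reasoned that the carbon-sulfur bond is weak. It expected the furan ring on C9 to stabilize the transition state by conjugation with the forming diene. The forecaster concluded that the barrier should be lower than for all-carbon cycloreversions.

And what should the products cost? The forecaster reasoned that fragmentation costs bond energy that the new pi bonds only partly repay. It expected the furyl conjugation of the product diene to lessen that cost a bit. The forecaster concluded that the step should run uphill in electronic energy.

How high is the climb? Energies are given in electronic energy at ωB97M-V/def2-TZVP//B3LYP-D3(BJ)/def2-SVP in the gas phase, unless something else is named, and a barrier is counted from the reactant at its lowest located minimum. The saddle point gives a barrier in electronic energy above the reactant at its lowest located minimum at ωB97M-V/def2-TZVP//B3LYP-D3(BJ)/def2-SVP in the gas phase that comes to 24.2 kcal/mol. The blind forecast of 22.0 kcal/mol for the barrier in electronic energy above the reactant at its lowest located minimum at ωB97M-V/def2-TZVP//B3LYP-D3(BJ)/def2-SVP in the gas phase lies 2.2 kcal/mol under the calculated value.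

Which number belongs to which kind of energy? Zero-point energy comes first, with a barrier in electronic energy with zero-point energy above the reactant at its lowest located minimum at ωB97M-V/def2-TZVP//B3LYP-D3(BJ)/def2-SVP in the gas phase that comes to 22.4 kcal/mol. Enthalpy comes next, with a barrier in enthalpy above the reactant at its lowest located minimum at ωB97M-V/def2-TZVP//B3LYP-D3(BJ)/def2-SVP in the gas phase that comes to 22.6 kcal/mol. Free energy brings a barrier in free energy (harmonic, 1 atm) above the reactant at its lowest located minimum at ωB97M-V/def2-TZVP//B3LYP-D3(BJ)/def2-SVP in the gas phase that comes to 22.1 kcal/mol. Going from electronic energy to free energy (harmonic, 1 atm) at B3LYP-D3(BJ)/def2-SVP in the gas phase lowers the barrier, counted from the reactant at its lowest located minimum, by 2.1 kcal/mol.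

What do the soft vibrations do? The treatment of low modes after Grimme gives each vibration an entropy between that of a harmonic oscillator and that of a free rotor, closer to the rotor the softer the vibration, while zero-point energy and enthalpy stay harmonic. This treatment gives a barrier in free energy (low modes after Grimme, 1 atm) above the reactant at its lowest located minimum at ωB97M-V/def2-TZVP//B3LYP-D3(BJ)/def2-SVP in the gas phase that comes to 22.1 kcal/mol. The standard state is the last choice: the harmonic treatment gives a barrier in free energy (harmonic, 1 M) above the reactant at its lowest located minimum at ωB97M-V/def2-TZVP//B3LYP-D3(BJ)/def2-SVP in the gas phase that comes to 22.1 kcal/mol, and the low-mode treatment gives a barrier in free energy (low modes after Grimme, 1 M) above the reactant at its lowest located minimum at ωB97M-V/def2-TZVP//B3LYP-D3(BJ)/def2-SVP in the gas phase that comes to 22.1 kcal/mol.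

Where does the step lead? The step has a reaction energy in electronic energy between the minima at the two ends of the path at ωB97M-V/def2-TZVP//B3LYP-D3(BJ)/def2-SVP in the gas phase that comes to 3.7 kcal/mol. The same path has a reaction energy in electronic energy between the minima at the two ends of the path at B3LYP-D3(BJ)/def2-SVP in the gas phase that comes to 5.8 kcal/mol. The calculation finds a reaction energy in electronic energy between the separate, relaxed molecules of the two sides at ωB97M-V/def2-TZVP//B3LYP-D3(BJ)/def2-SVP in the gas phase that comes to 5.1 kcal/mol. The blind forecast of 7.0 kcal/mol for the reaction energy in electronic energy between the separate, relaxed molecules of the two sides at ωB97M-V/def2-TZVP//B3LYP-D3(BJ)/def2-SVP in the gas phase lies 1.9 kcal/mol over the calculated value and counts as a hit.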